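`O=[C:5]1[CH2:7][C@@H:3](c2cccc(C(F)(F)F)c2)[O:9]1`

What has to break and what has to be made among C7-C5, C3-O9, C7-C3 and O9-C5 in `O=[C:5]1[CH2:7][C@@H:3](c2cccc(C(F)(F)F)c2)[O:9]1>>O=[C:5]=[O:9].FC(F)(F)c1cccc([CH:3]=[CH2:7])c1`? As drawn, from left to right, this step is a loss of carbon dioxide from a beta-lactone ([2+2] cycloreversion to an alkene).

What is the molecule on the left? It contains a four-membered ring of three carbons and one oxygen. C5 is the carbonyl carbon of the ring, double-bonded to an oxygen outside the ring and singly bonded to C7 and O9. C7 is a methylene carbon between C5 and C3. C3 carries one hydrogen and an aryl ring and is bonded to O9. That aryl ring is a benzene ring with a trifluoromethyl group meta to C3.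

What stands on the right? There are two separate molecules. One is carbon dioxide, in which C5 carries O9 and the oxygen of the former carbonyl group, each by a double bond. The other is a terminal alkene, with C3 as the aryl-bearing end and C7 as the methylene end.

Which bonds are gone? C7-C5 breaks. C3-O9 breaks. These two are opposite edges of the ring, so their loss leaves two fragments.

What is new on the product side? C7-C3 rises to a double bond. O9-C5 rises to a double bond. Each of these atom pairs is joined by a single bond on the left, and no bond links two atoms that were apart in the reactant.

What becomes of the stereocentre? C3 is a stereocentre as drawn on the left. On the right it carries a double bond, a hydrogen and the aryl ring, and the stereocentre is gone.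

Both levels are run on one set of geometries, from B3LYP-D3(BJ)/def2-SVP; by reaction energy is meant the difference between the separate, relaxed molecules of the two sides; electronic energies in the gas phase are used throughout. This step's reaction energy reads -11.7 kcal/mol at M06-2X/def2-TZVP and -10.1 kcal/mol at ωB97M-V/def2-TZVP; that is a shift of +1.6 kcal/mol. For this class (172 counted steps), the median shift is +1.9 kcal/mol and eight of ten fall between +1.2 kcal/mol and +2.3 kcal/mol; among those counted, this step lies inside that span. As to a further step of the class, add 1.9 kcal/mol to its reaction energy at M06-2X/def2-TZVP to estimate the one at ωB97M-V/def2-TZVP, usually to within 0.7 kcal/mol (how far the span above reaches from its median); what the margin covers is the shift's spread among the counted steps, not the error of either level. For this step the rule yields -11.7 kcal/mol plus 1.9 kcal/mol, that is -9.8 kcal/mol; the value computed at ωB97M-V/def2-TZVP is -10.1 kcal/mol; 0.3 kcal/mol apart, inside the margin.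

How often such an estimate holds was counted on some computed cases of the class; for further cases it may hold less often.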